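How high is the barrier for this one step? The reaction as drawn: `c1cccc2N(C(OC(C)(C)C)=O)CCN(C([CH:8]=[CH2:5])=O)c12.C[CH:9]C>>C1CN(c2c(cccc2)N1C([CH:8][CH2:5][CH:9](C)C)=O)C(=O)OC(C)(C)C`. What happens here is an attack of a carbon radical on the methylene end of an alkene that bears a carbonyl group.

Reading the drawing, note to self: C5-C9 forms, and no bond breaks. C5-C8 becomes a single bond. C5 is the methylene carbon of the substrate and carries two hydrogens. C8 carries one hydrogen and the carbonyl group, and the carbon of that group is bonded to a ring nitrogen. That nitrogen belongs to a six-membered ring with a benzene ring fused on, and the second ring nitrogen bears the tert-butoxycarbonyl group. On the other partner, C9 is the radical carbon of the isopropyl radical and bears two methyl groups. In the product, the radical centre is C8, right next to the carbonyl group.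

Open questions: how far apart are C5 and C9 at the saddle point, and how much of its double-bond length has C5-C8 given up there? The computation shows a C5-C9 length of 2.35 Å at the saddle point and C5-C8 measuring 1.35 Å in the transition state. Now the neighbouring pictures for the alkene bond: C5-C8 measuring 1.32 Å at the path's start, against C5-C8 measuring 1.48 Å in the path's last minimum. The new bond comes out with a C5-C9 distance of 1.55 Å at the path's end.

Now the energy: numbers mean gas-phase electronic energy, counted from the partners' complex. Both energies and geometries were taken from the neural network potential OrbMol v2. So how high is the climb? The step costs a barrier of 4.7 kcal/mol. And where does it finish? The calculation returns a reaction energy of -26.6 kcal/mol, between the minima at either end. The barrier counts from one conformer and arrangement of the partners, and a lower one is not ruled out. The potential was fitted to ωB97M-V with def2-TZVPD.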